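In `CCC[C:5]([C-:2](C#N)[N+:7](C(C)C)=[CH2:6])=[O:3]>>CCC[C:5]1=[C:2](C#N)[N:7](C(C)C)[CH2:6][O:3]1`, the left side has C2 carrying the cyano group and standing between N7 and the carbonyl carbon C5. C5 holds the propyl chain and the oxygen O3, while N7 holds an isopropyl group and the methylene end C6. The drawing puts a minus charge on C2 and a plus charge on N7.

The step drawn here, read from left to right, is a ring closure of an acyl azomethine ylide to a 4-oxazoline.

The product has a five-membered ring. C6-O3 is the new bond, C2-C5 rises to a double bond, and N7-C6 and C5-O3 each drop to a single bond. As a synthetic chemist, I have two questions. How high is the barrier to closing this ring, and how far does that number differ from level to level?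

The saddle point and the minima on both sides were optimised at B3LYP-D3(BJ)/def2-SVP, and every other level here is a single-point energy on those geometries. The setting, unless another is named: electronic energy, B3LYP-D3(BJ)/def2-SVP, the gas phase, with a barrier measured from the reactant at its lowest located minimum.

The geometry's own level gives a 7.1 kcal/mol barrier in electronic energy above the reactant at its lowest located minimum at B3LYP-D3(BJ)/def2-SVP in the gas phase. A change of basis set alone gives a 7.0 kcal/mol barrier in electronic energy above the reactant at its lowest located minimum at B3LYP-D3(BJ)/def2-TZVP//B3LYP-D3(BJ)/def2-SVP in the gas phase. Keeping the geometry's basis set and changing the functional gives a 6.2 kcal/mol barrier in electronic energy above the reactant at its lowest located minimum at PBE0-D3(BJ)/def2-SVP//B3LYP-D3(BJ)/def2-SVP in the gas phase. Another functional on that basis set brings a 6.2 kcal/mol barrier in electronic energy above the reactant at its lowest located minimum at ωB97X-D/def2-SVP//B3LYP-D3(BJ)/def2-SVP in the gas phase. On the second basis set, the calculation has an 8.3 kcal/mol barrier in electronic energy above the reactant at its lowest located minimum at M06-2X/def2-TZVP//B3LYP-D3(BJ)/def2-SVP in the gas phase. One last functional on that basis set gives a 5.4 kcal/mol barrier in electronic energy above the reactant at its lowest located minimum at ωB97M-V/def2-TZVP//B3LYP-D3(BJ)/def2-SVP in the gas phase.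

Now the product side: what does the finished ring stand at, level by level? The geometry's own level gives a reaction energy that comes to -4.9 kcal/mol in electronic energy between the reactant and the product, each at its lowest located minimum at B3LYP-D3(BJ)/def2-SVP in the gas phase. The change of basis set gives a reaction energy that comes to -4.2 kcal/mol in electronic energy between the reactant and the product, each at its lowest located minimum at B3LYP-D3(BJ)/def2-TZVP//B3LYP-D3(BJ)/def2-SVP in the gas phase. Next in line comes a reaction energy that comes to -9.1 kcal/mol in electronic energy between the reactant and the product, each at its lowest located minimum at PBE0-D3(BJ)/def2-SVP//B3LYP-D3(BJ)/def2-SVP in the gas phase. The third functional brings a reaction energy that comes to -10.4 kcal/mol in electronic energy between the reactant and the product, each at its lowest located minimum at ωB97X-D/def2-SVP//B3LYP-D3(BJ)/def2-SVP in the gas phase. On the second basis set, the calculation has a reaction energy that comes to -9.5 kcal/mol in electronic energy between the reactant and the product, each at its lowest located minimum at M06-2X/def2-TZVP//B3LYP-D3(BJ)/def2-SVP in the gas phase. The final level gives a reaction energy that comes to -11.1 kcal/mol in electronic energy between the reactant and the product, each at its lowest located minimum at ωB97M-V/def2-TZVP//B3LYP-D3(BJ)/def2-SVP in the gas phase.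

How far does each barrier stand from the one at the geometry's own level? For the change of basis set, with B3LYP-D3(BJ)/def2-SVP as the reference, B3LYP-D3(BJ)/def2-TZVP//B3LYP-D3(BJ)/def2-SVP moves the barrier, counted from the reactant at its lowest located minimum, by no more than 0.1 kcal/mol, in electronic energy in the gas phase: the two values count as about the same. For the next functional, with B3LYP-D3(BJ)/def2-SVP as the reference, PBE0-D3(BJ)/def2-SVP//B3LYP-D3(BJ)/def2-SVP moves the barrier, counted from the reactant at its lowest located minimum, by no more than 0.9 kcal/mol, in electronic energy in the gas phase: the two values count as about the same. For the third, with B3LYP-D3(BJ)/def2-SVP as the reference, ωB97X-D/def2-SVP//B3LYP-D3(BJ)/def2-SVP moves the barrier, counted from the reactant at its lowest located minimum, by no more than 0.9 kcal/mol, in electronic energy in the gas phase: the two values count as about the same. Turning to the second basis set, with B3LYP-D3(BJ)/def2-SVP as the reference, M06-2X/def2-TZVP//B3LYP-D3(BJ)/def2-SVP gives a barrier, counted from the reactant at its lowest located minimum, that is 1.2 kcal/mol higher, in electronic energy in the gas phase. And for the final level, with B3LYP-D3(BJ)/def2-SVP as the reference, ωB97M-V/def2-TZVP//B3LYP-D3(BJ)/def2-SVP gives a barrier, counted from the reactant at its lowest located minimum, that is 1.7 kcal/mol lower, in electronic energy in the gas phase.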